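Read as drawn, the step `[H]/N=[CH:6]/[NH:1]N/[CH:2]=[N:3]\N>>[H]/N=[CH:6]/[N:3](N)[CH:2]1N[NH:1]1` starts from an open chain of seven heavy atoms, five of them nitrogen and two of them carbon, and the sole substituent on each carbon beyond the chain is one hydrogen. A class means here the same pattern of bonds that form, break or change their order, between the same elements; its members are steps of two public data sets, computed anew. At one end of the chain, C6 carries a hydrogen and a double bond to an imine nitrogen that bears its own hydrogen. C6 is joined by a single bond to N1, which also carries one hydrogen. N1 is bonded in turn to an unlabelled nitrogen with one hydrogen, and that nitrogen is bonded to C2. C2 carries a hydrogen and a double bond to N3, and N3 ends the chain with an amino group on it. N1 and C2 are therefore separated by one nitrogen, while N3 stands directly on C2. N1-C2 forms and closes a ring through the unlabelled nitrogen. C6-N3 forms in the same step. N1-C6 breaks, and C2-N3 drops to a single bond. At the saddle point the reacting atoms N1, C2, N3 and C6 form a ring of four atoms. The imine nitrogen on C6 and the amino group on N3 stand outside this set of reacting atoms, and their bonds stay as drawn. The product has a new three-membered ring made of C2, N1 and the unlabelled nitrogen, and N3 now bears C2, C6 and its amino group. Gas phase, electronic energies, barriers from the minimum at the reactant end of the path; the geometries come from B3LYP-D3(BJ)/def2-SVP. The barrier of this step: 76.8 kcal/mol at M06-2X/def2-TZVP; 76.9 kcal/mol at ωB97M-V/def2-TZVP; the move, +0.1 kcal/mol. Among the 101 steps of its class computed alike the median move is -0.8 kcal/mol; between -1.9 kcal/mol and +0.4 kcal/mol lie eight of ten: this step lies inside that span. A next step of this class computed alike: its barrier at M06-2X/def2-TZVP plus the class's median, give or take 1.2 kcal/mol, is what to expect at ωB97M-V/def2-TZVP: it held in eight of ten or more of these steps. For this step the sum is 76.0 kcal/mol and the barrier at ωB97M-V/def2-TZVP 76.9 kcal/mol: 0.9 kcal/mol apart, within the allowance; with nothing added the two barriers lie 0.1 kcal/mol apart; this step is itself among the 101 steps counted.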